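Two bonds have to be made in `CC[CH:5]=[N+:7]=[N-:1].CCN(C)[C:6]#[N:8]>>CCN(C)[C:6]1=[N:8][N:1]=[N:7][C@@H:5]1CC`: C5-C6 and N1-N8. The step drawn here, read from left to right, is a 1,3-dipolar cycloaddition of a diazo compound to a nitrile.

The diazo compound `CC[CH:5]=[N+:7]=[N-:1]` contributes a chain of three atoms: C5, N7 and N1. As drawn, C5 is doubly bonded to N7 and N7 is doubly bonded to N1, with a formal positive charge on N7 and a formal negative charge on the terminal N1. The carbon end of the chain, C5, carries one hydrogen and an ethyl group. The nitrile `CCN(C)[C:6]#[N:8]` contributes the two atoms of its cyano group, C6 and N8, joined by a triple bond. C6 carries an amino nitrogen, which bears a methyl group and an ethyl group; N8 carries no substituent.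

The new bonds tie each end of the chain to one atom of the cyano group: carbon C5 to the nitrile carbon C6, and terminal nitrogen N1 to the nitrile nitrogen N8. The links already present between the labelled atoms all remain. C5-N7 drops to a single bond and C6-N8 drops to a double bond, while N7-N1 is drawn as a double bond on both sides of the arrow.

What is new in the product is a neutral ring of five atoms, in the sequence C5, C6, N8, N1, N7, with the formal charges of the diazo group gone. C5 now bears its hydrogen and ethyl group as a stereocentre, and C6 bears the amino group outside the ring.

Barriers from the separated molecules, in electronic energy, in the gas phase, on geometries optimised at B3LYP-D3(BJ)/def2-SVP. This step's barrier is 15.8 kcal/mol at B3LYP-D3(BJ)/def2-SVP and 18.5 kcal/mol at ωB97M-V/def2-TZVP: it moves by +2.7 kcal/mol. Over 44 steps of the class, computed alike, that change has a median of +3.5 kcal/mol; its middle eight tenths run from +2.9 kcal/mol to +6.3 kcal/mol: this step lies under the lower end of that span. Add the class's median to a barrier at B3LYP-D3(BJ)/def2-SVP: in eight of ten or more of these steps the sum lay within 2.8 kcal/mol of the barrier at ωB97M-V/def2-TZVP; on a next step of the class allow for as much. This step's own sum, 19.3 kcal/mol, misses its barrier at ωB97M-V/def2-TZVP by 0.8 kcal/mol: within the allowance; the allowance is the longer of the span's two sides, so a step beyond the span's nearer end can still lie within the allowance; with nothing added the two barriers lie 2.7 kcal/mol apart; this step is one of the 44 steps counted.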